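Bonds to make and break in `O=[C:7]1[C@H:2]2[CH:10]=[C:3](C(F)(F)F)[C@@H:8]([O:5]1)[C:9](C(F)F)=[CH:11]2>>O=[C:7]=[O:5].FC(F)[c:9]1[cH:8][c:3](C(F)(F)F)[cH:10][cH:2][cH:11]1`: C2-C7 and C8-O5 break, and no new bond joins two atoms that were apart on the left. The step drawn here, read from left to right, is a retro-Diels-Alder loss of carbon dioxide from the bicyclic adduct of a 2-pyrone and an alkyne.

Left side first, for my own reference: one molecule, the bicyclic adduct. Its bridgeheads are C2 and C8, each with one hydrogen and each drawn as a stereocentre. Three bridges link them. In the first, C10 is attached to C2 and C3 to C8, with a double bond C10-C3; C10 has a hydrogen and C3 has the trifluoromethyl group. In the second, C11 is attached to C2 and C9 to C8, with a double bond C11-C9; C11 has a hydrogen and C9 has the difluoromethyl group. The third is the ester bridge: the carbonyl carbon C7 is attached to C2, and O5 joins C7 to C8. Both fluorinated groups therefore sit on carbons next to C8.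

Right side: two molecules. One is carbon dioxide, with C7 between O5 and the carbonyl oxygen; O5-C7 rises to a double bond. The other is a benzene ring with its two groups meta to each other, C8 standing between C3 and C9, and C2 para to C8. C3-C8, C8-C9, C2-C10 and C2-C11 are drawn single on the left and are ring bonds of the benzene on the right. C10-C3 and C11-C9 are drawn double on the left and are ring bonds of that benzene too. Neither C2 nor C8 is a stereocentre on the right.

By reaction energy is meant the difference between the separate, relaxed molecules of the two sides; one set of geometries, optimised at B3LYP-D3(BJ)/def2-SVP, serves both levels; electronic energies in the gas phase are used throughout. The reaction energy of this step is -48.2 kcal/mol at B3LYP-D3(BJ)/def2-SVP, -44.5 kcal/mol at ωB97M-V/def2-TZVP; the shift is +3.7 kcal/mol. In this class, with 367 steps counted, the median shift is +3.6 kcal/mol, with eight of ten between +3.0 kcal/mol and +4.4 kcal/mol; this step is among those counted and lies inside that span. For a further step of this class, add 3.6 kcal/mol to the value at B3LYP-D3(BJ)/def2-SVP, and the result estimates its reaction energy at ωB97M-V/def2-TZVP, usually to within 0.8 kcal/mol, as far as that span reaches from the median; the margin tells how well the one level can stand in for the other in this class, not how accurate either is. Worked on this step, -48.2 kcal/mol plus 3.6 kcal/mol makes -44.6 kcal/mol; the value computed at ωB97M-V/def2-TZVP is -44.5 kcal/mol, a gap of 0.1 kcal/mol, inside the margin.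

How often such an estimate holds was counted on some computed cases of the class; for further cases it may hold less often.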